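Before any energy, what do the structures themselves say? In `CC[C:2]([C-:8](C#N)[N+:6](c1ccccc1)=[CH2:4])=[O:5]>>CC[C:2]1=[C:8](C#N)[N:6](c2ccccc2)[CH2:4][O:5]1`, C4 is a methylene end on N6, and N6 carries a phenyl group and the formal positive charge. C8 bears the cyano group and the formal negative charge, and it links N6 to C2, the carbonyl carbon that holds an ethyl group and O5. The step drawn here, read from left to right, is a ring closure of an acyl azomethine ylide to a 4-oxazoline. The product has a five-membered ring of C2, C8, N6, C4 and O5. C4-O5 forms, N6-C4 drops to a single bond, C2-O5 drops to a single bond, and C8-C2 rises to a double bond.

What has to be known next? The saddle point and the minima on both sides were optimised at B3LYP-D3(BJ)/def2-SVP, and each other level here is a single point on those structures. So two questions stand open: how high is the saddle point, and how far does that number differ from level to level? A number is worth nothing until its terms are stated. Unless the sentence names something else, read every energy as electronic energy at B3LYP-D3(BJ)/def2-SVP in the gas phase and every barrier as measured from the reactant at its lowest located minimum.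

The shifts come ahead of the heights. To begin, in electronic energy in the gas phase, the change from B3LYP-D3(BJ)/def2-SVP to PBE0-D3(BJ)/def2-SVP//B3LYP-D3(BJ)/def2-SVP lowers the barrier, counted from the reactant at its lowest located minimum, by 1.2 kcal/mol. One level speaks for itself alone, and each of the others has to be asked in turn. Next, in electronic energy in the gas phase, the change from B3LYP-D3(BJ)/def2-SVP to ωB97X-D/def2-TZVP//B3LYP-D3(BJ)/def2-SVP moves the barrier, counted from the reactant at its lowest located minimum, by 0.5 kcal/mol: the two values count as about the same. The remaining level is also put to the test: in electronic energy in the gas phase, the change from B3LYP-D3(BJ)/def2-SVP to M06-2X/6-31G(d)//B3LYP-D3(BJ)/def2-SVP moves the barrier, counted from the reactant at its lowest located minimum, by 0.7 kcal/mol: the two values count as about the same.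

How high, then, is the saddle point itself? The closure of C4-O5 faces a barrier that comes to 6.5 kcal/mol in electronic energy above the reactant at its lowest located minimum at B3LYP-D3(BJ)/def2-SVP in the gas phase. The first single point brings a barrier that comes to 5.3 kcal/mol in electronic energy above the reactant at its lowest located minimum at PBE0-D3(BJ)/def2-SVP//B3LYP-D3(BJ)/def2-SVP in the gas phase. The next entry is a barrier that comes to 6.0 kcal/mol in electronic energy above the reactant at its lowest located minimum at ωB97X-D/def2-TZVP//B3LYP-D3(BJ)/def2-SVP in the gas phase. The last of the four is a barrier that comes to 7.2 kcal/mol in electronic energy above the reactant at its lowest located minimum at M06-2X/6-31G(d)//B3LYP-D3(BJ)/def2-SVP in the gas phase.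

What separates the ring from the open form? The closure carries a reaction energy of -7.6 kcal/mol in electronic energy between the reactant and the product, each at its lowest located minimum at B3LYP-D3(BJ)/def2-SVP in the gas phase. The first single point brings a reaction energy of -12.3 kcal/mol in electronic energy between the reactant and the product, each at its lowest located minimum at PBE0-D3(BJ)/def2-SVP//B3LYP-D3(BJ)/def2-SVP in the gas phase. Then comes a reaction energy of -11.7 kcal/mol in electronic energy between the reactant and the product, each at its lowest located minimum at ωB97X-D/def2-TZVP//B3LYP-D3(BJ)/def2-SVP in the gas phase. The last value is a reaction energy of -13.0 kcal/mol in electronic energy between the reactant and the product, each at its lowest located minimum at M06-2X/6-31G(d)//B3LYP-D3(BJ)/def2-SVP in the gas phase.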